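How high is the barrier of the step `C/[N+:9]([O-:5])=[CH:7]/c1cccc(Cl)c1.FC(F)(F)OC[C:1]#[CH:4]>>C[N:9]1[O:5][CH:4]=[C:1](COC(F)(F)F)[C@H:7]1c1cccc(Cl)c1` at each level of theory on hand, and how far does each value lie from that of the level that supplied the geometries?

Two bonds have to be made, C7-C1 and O5-C4. No bond is broken outright: C7-N9 drops to a single bond, and C1-C4 goes from the triple bond of the alkyne to the double bond of the product. As drawn, from left to right, this step is a 1,3-dipolar cycloaddition of a nitrone to an alkyne.

The nitrone brings C7, which carries the chlorinated phenyl ring, N9, which carries the methyl group, and O5. The alkyne brings its terminal C4 and C1, which carries the methylene group with the trifluoromethoxy substituent. C7 joins C1 and O5 joins C4, so the drawn product holds a five-membered ring of N9, O5, C4, C1 and C7. At the saddle point the reacting atoms form a ring of five atoms.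

The saddle point and the minima on both sides were optimised at B3LYP-D3(BJ)/def2-SVP; every other level in this answer is a single point on those structures. How high is the barrier at that level? What do the single points give for the same saddle point? And how far from the geometry's own level does each of them stand?

Here the level is B3LYP-D3(BJ)/def2-SVP in the gas phase, energies are told in electronic energy and a barrier is measured from the separated molecules, save where something else is named. For this step, one set of structures, the saddle point and the minima on both sides as optimised at B3LYP-D3(BJ)/def2-SVP, gives a barrier in electronic energy above the separated molecules in the gas phase of 8.7 kcal/mol at B3LYP-D3(BJ)/def2-SVP, 13.5 kcal/mol at B3LYP-D3(BJ)/def2-TZVP, 15.0 kcal/mol at M06-2X/def2-TZVP, 11.6 kcal/mol at PBE0-D3(BJ)/def2-TZVP, 13.0 kcal/mol at ωB97M-V/def2-TZVP and 15.7 kcal/mol at ωB97X-D/def2-TZVP.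

Now the reaction energies, in the same order of levels. From the two reactants to the ring product, the geometry's own level gives a reaction energy of -49.6 kcal/mol at B3LYP-D3(BJ)/def2-SVP in the gas phase, in electronic energy, between the separate, relaxed molecules of the two sides. The same structures give a reaction energy of -42.0 kcal/mol at B3LYP-D3(BJ)/def2-TZVP//B3LYP-D3(BJ)/def2-SVP in the gas phase, in electronic energy, between the separate, relaxed molecules of the two sides. They also give a reaction energy of -47.6 kcal/mol at M06-2X/def2-TZVP//B3LYP-D3(BJ)/def2-SVP in the gas phase, in electronic energy, between the separate, relaxed molecules of the two sides. Next comes a reaction energy of -51.0 kcal/mol at PBE0-D3(BJ)/def2-TZVP//B3LYP-D3(BJ)/def2-SVP in the gas phase, in electronic energy, between the separate, relaxed molecules of the two sides. Then comes a reaction energy of -51.5 kcal/mol at ωB97M-V/def2-TZVP//B3LYP-D3(BJ)/def2-SVP in the gas phase, in electronic energy, between the separate, relaxed molecules of the two sides. The series closes with a reaction energy of -49.2 kcal/mol at ωB97X-D/def2-TZVP//B3LYP-D3(BJ)/def2-SVP in the gas phase, in electronic energy, between the separate, relaxed molecules of the two sides.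

The barriers now stand against the geometry's own level, in that order once more. With B3LYP-D3(BJ)/def2-SVP as the reference, B3LYP-D3(BJ)/def2-TZVP//B3LYP-D3(BJ)/def2-SVP gives a barrier, counted from the separated molecules, that is 4.8 kcal/mol higher, in electronic energy in the gas phase. For the next single point, with B3LYP-D3(BJ)/def2-SVP as the reference, M06-2X/def2-TZVP//B3LYP-D3(BJ)/def2-SVP gives a barrier, counted from the separated molecules, that is 6.3 kcal/mol higher, in electronic energy in the gas phase. In the same way, with B3LYP-D3(BJ)/def2-SVP as the reference, PBE0-D3(BJ)/def2-TZVP//B3LYP-D3(BJ)/def2-SVP gives a barrier, counted from the separated molecules, that is 2.9 kcal/mol higher, in electronic energy in the gas phase. Then, with B3LYP-D3(BJ)/def2-SVP as the reference, ωB97M-V/def2-TZVP//B3LYP-D3(BJ)/def2-SVP gives a barrier, counted from the separated molecules, that is 4.3 kcal/mol higher, in electronic energy in the gas phase. Lastly, with B3LYP-D3(BJ)/def2-SVP as the reference, ωB97X-D/def2-TZVP//B3LYP-D3(BJ)/def2-SVP gives a barrier, counted from the separated molecules, that is 7.0 kcal/mol higher, in electronic energy in the gas phase.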